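Exam question: for the step `O=[S:1]1(=O)[CH2:5][C:7](OC(F)(F)F)=[C:9](C(F)(F)F)[CH2:8]1>>O=[S:1]=O.FC(F)(F)O[C:7](=[CH2:5])[C:9](C(F)(F)F)=[CH2:8]`, which bonds change, how high is the barrier, and where along the path does the transition state lie?

The answer begins with the groups, moves to the bonds, and then walks along the path. The reactant `O=[S:1]1(=O)[CH2:5][C:7](OC(F)(F)F)=[C:9](C(F)(F)F)[CH2:8]1` is a five-membered ring of one sulfur and four carbons. Its sulfur, S1, carries two oxygens and is bonded to the two methylene carbons C5 and C8. C5 and C8 carry two hydrogens each and no other group. Next to C5 stands C7, which bears the trifluoromethoxy group. Next to C8 stands C9, which bears the trifluoromethyl group. C7 and C9 are joined by the double bond of the ring, so neither group sits on a carbon bonded to sulfur. On the right of the arrow, S1 stands with its two oxygens in `O=S=O`, and the four ring carbons remain joined in the chain of `[CH2:5]=[C:7](OC(F)(F)F)[C:9](=[CH2:8])C(F)(F)F`, with C5 and C8 as its methylene ends.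

Reading the two sides against each other gives the bond changes. C5-S1 breaks and C8-S1 breaks. C5-C7 rises to a double bond, C9-C8 rises to a double bond, and C7-C9 drops to a single bond. Two bonds break, and three change their order.

As drawn, from left to right, this step is a cheletropic loss of sulfur dioxide from a 3-sulfolene to a diene.

From these structures one would expect the whole change to run as one motion with no intermediate. The forecaster reasoned that both carbon-sulfur bonds would stretch through a single transition state. It argued that two strong carbon-sulfur bonds would have to break before the gain of diene conjugation paid off. It judged that the groups on C7 and C9 would have only a small effect on the height of the barrier. The forecaster thought the two bonds to S1 would differ. It pictured the carbon framework taking on positive character as the ring opened. It reasoned that the oxygen lone pairs of the trifluoromethoxy group on C7 would support that character around C5 (probably a mistake, since through the ring double bond they conjugate with a positive charge at C8, not at C5), while the trifluoromethyl group on C9 would discourage it at C8. It concluded that C5-S1 should stretch earlier than C8-S1. The forecaster reasoned that the gain in conjugation would begin to compensate near mid-course, so the transition state should be central.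

Now follow the path from the ring towards the two products. Unless something else is named, an energy here is an electronic energy at B3LYP-D3(BJ)/def2-SVP in the gas phase, and a barrier is counted from the minimum at the reactant end of the path. By bond order is meant the Wiberg bond order in the IAO basis. The bonds to watch are C5-S1 and C8-S1, and two distances with their two bond orders are enough to follow the step at each point.

On the climb, at 24% of the stretch of the path in which the bonds change the electronic energy at B3LYP-D3(BJ)/def2-SVP in the gas phase is 12.2 kcal/mol above the minimum at the reactant end of the path, with C5-S1 at 2.02 Å (bond order 0.59), C8-S1 at 2.04 Å (0.59).

The next question is the height of the summit. The calculation finds a 19.6 kcal/mol barrier in electronic energy above the minimum at the reactant end of the path at B3LYP-D3(BJ)/def2-SVP in the gas phase. Beside it stands a 33.2 kcal/mol barrier in electronic energy above the minimum at the reactant end of the path at ωB97M-V/def2-TZVP//B3LYP-D3(BJ)/def2-SVP in the gas phase. For the height, the blind forecast of 34.0 kcal/mol for the barrier in electronic energy above the minimum at the reactant end of the path at B3LYP-D3(BJ)/def2-SVP in the gas phase was 14.4 kcal/mol too high.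

Where does the summit lie along the path? The transition state lies at 48% of the stretch of the path in which the bonds change. Regarding its position, the blind forecast that the transition state would be central holds: judged by how far the bond changes have come, the transition state is central. As to the shape of the profile, the forecast that the path would run in one stage holds: the path has a single stage.

With the top of the path placed, the remaining question concerns the two bonds to S1 set against each other. Do C5-S1 and C8-S1 change one after the other? C5-S1 is half changed at 47% of the stretch of the path in which the bonds change, and C8-S1 is half changed at 44% of that stretch. C8-S1 and C5-S1 are about equally far along at the transition state. The blind forecast that C5-S1 would change before C8-S1 along the path stays open: the calculation does not settle it.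

The next thing to look at is what remains of the two bonds to S1 on the way down. At 75% of the stretch of the path in which the bonds change the electronic energy at B3LYP-D3(BJ)/def2-SVP in the gas phase is 13.1 kcal/mol above the minimum at the reactant end of the path, with C5-S1 at 2.61 Å (bond order 0.12), C8-S1 at 2.67 Å (0.10).

The point at 75% of that stretch is not the path's end: its energy stands 14.1 kcal/mol above the minimum at the product end of the path. The step has a reaction energy in electronic energy between the minima at the two ends of the path at B3LYP-D3(BJ)/def2-SVP in the gas phase that comes to -1.0 kcal/mol. A basis as small as def2-SVP describes oxidised sulfur poorly. This step's reaction energy is better taken from ωB97M-V/def2-TZVP, which on the same geometries gives +10.9 kcal/mol. In electronic energy the step is therefore uphill, not downhill.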